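`Clc1ccccc1[C:1]1=[C:3](Cl)[C:5](=[O:8])[C:10](=[O:2])[O:6]1>>[O+:2]#[C-:10].Clc1ccccc1[C:1](=[O:6])[C:3](Cl)=[C:5]=[O:8]`

`Fc1ccc([C:1]2=[C:3](Cl)[C:5](=[O:8])[C:10](=[O:2])[O:6]2)cc1>>[O+:2]#[C-:10].Fc1ccc([C:1](=[O:6])[C:3](Cl)=[C:5]=[O:8])cc1`

The two reactions shown share their class: either one, taken from left to right as drawn, is a loss of carbon monoxide from a furan-2,3-dione to an alpha-oxoketene.

Same skeleton in both reactions: the left-hand side is one molecule, a five-membered ring of C1, C3, C5, C10 and O6, with a chlorine on C3, the carbonyl oxygen O8 on C5 and the carbonyl oxygen O2 on C10. The right-hand side is two molecules: carbon monoxide, made of C10 and O2, and an open chain in which C1 is a ketone carbon bearing O6, C3 carries the chlorine, and C5 with O8 forms the ketene end.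

For both members, two bonds are gone, O6-C10 and C10-C5, and the ring is gone with them. O6-C1 rises to a double bond, C5-C3 rises to a double bond, and C10-O2 rises to a triple bond. C3-C1 drops to a single bond.

The one changed group is the aryl ring on C1: 2-chlorophenyl in the 2-chlorophenyl member, 4-fluorophenyl in the 4-fluorophenyl member. On each side it sits directly on C1, an atom whose bonds change, bonded to both O6 and C3. In the 2-chlorophenyl member the ring chlorine stands on the aryl carbon next to the one bonded to C1; in the 4-fluorophenyl member the fluorine stands on the aryl carbon opposite that one.

Lower means more negative or less positive, and a lower member is named only where the two differ by more than 1.0 kcal/mol; what is compared throughout is the electronic reaction energy in the gas phase; both reaction energies are defined alike: the difference between the separate, relaxed molecules of the two sides, with the left-hand side subtracted; the same structures, those optimised at B3LYP-D3(BJ)/def2-SVP, are used at both levels.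

At M06-2X/def2-TZVP the reaction energy of the 2-chlorophenyl member is 19.1 kcal/mol and that of the 4-fluorophenyl member 21.8 kcal/mol, so that the 2-chlorophenyl member lies 2.7 kcal/mol lower.

At ωB97M-V/def2-TZVP the 2-chlorophenyl member shows a reaction energy of 18.1 kcal/mol, the 4-fluorophenyl member one of 20.5 kcal/mol: the 2-chlorophenyl member is lower in reaction energy by 2.4 kcal/mol.

The difference, the 4-fluorophenyl member's reaction energy less the 2-chlorophenyl member's, is itself a reaction energy: that of a formal exchange, the 4-fluorophenyl member's reaction run forwards and the 2-chlorophenyl member's run backwards.

From M06-2X/def2-TZVP to ωB97M-V/def2-TZVP, -1.0 kcal/mol is the shift of the 2-chlorophenyl member's reaction energy and -1.3 kcal/mol that of the 4-fluorophenyl member's: the difference goes from +2.7 kcal/mol to +2.4 kcal/mol, a change of 0.3 kcal/mol.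

The count for this class covers 345 pairs built from 238 reactions: the median sizes are 0.6 kcal/mol for the shift of a reaction energy and 0.2 kcal/mol for the change of a difference; in eight pairs out of ten the change stays at 0.7 kcal/mol or less; a lower member can be named at M06-2X/def2-TZVP in 197 pairs: at ωB97M-V/def2-TZVP the same member is lower in 184, the other in none, and the call is too close in 13; this pair is part of that count.

On a further pair from this class, the difference at M06-2X/def2-TZVP is kept as the estimate at ωB97M-V/def2-TZVP, with 0.7 kcal/mol either way covering eight cases out of ten; in 184 of the 197 ranked pairs the lower member stays the same; for a single reaction energy the median shift is 0.6 kcal/mol, two times the difference's 0.2 kcal/mol or more; what is measured is the change of level, not the error of either level.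

Carried over unchanged, this pair's difference would be off by 0.3 kcal/mol, within the 0.7 kcal/mol allowed; and the 2-chlorophenyl member keeps the lower reaction energy from M06-2X/def2-TZVP to ωB97M-V/def2-TZVP.

How often such an estimate holds was counted on some computed cases of the class; for further cases it may hold less often.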